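`O=[S@@:7]1[CH2:3][CH:4]=[CH:6][CH2:1][O:5]1>>O=[S:7]=[O:5].[CH2:3]=[CH:4][CH:6]=[CH2:1]`

`C[Si](C)(C)[C:4]1=[CH:6][CH2:1][O:5][S@@:7](=O)[CH2:3]1>>C[Si](C)(C)[C:4]([CH:6]=[CH2:1])=[CH2:3].O=[S:7]=[O:5]`

The pair shown is made of two reactions of a single class: each time, from left to right as drawn, a retro-hetero-Diels-Alder loss of sulfur dioxide from a sultine to a diene.

Same in both: the left-hand side is one molecule, a six-membered ring of S7, C3, C4, C6, C1 and O5, with a double bond between C4 and C6 and an oxygen doubly bonded to S7 outside the ring. The right-hand side is two molecules: sulfur dioxide, built around S7 and O5, and a diene with the carbon chain C3, C4, C6, C1.

Bond changes are also shared. C3-S7 breaks and C1-O5 breaks, which cuts the ring in two places. No atoms that are apart on the left-hand side become bonded on the right. C3-C4, C6-C1 and O5-S7 each rise to a double bond, and C4-C6 drops to a single bond.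

The one changed group is the substituent on C4: a hydrogen in the hydrogen member, a trimethylsilyl group, attached through silicon, in the trimethylsilyl member. On the left-hand side it sits on a ring carbon. On the right-hand side it sits on an inner carbon of the diene, next to the end carbon C3. Either way, it stands directly on an atom whose bonds change. That atom, C4, belongs to C3-C4 and C4-C6. Relative to the broken bonds, C4 is next to C3, and C1 lies two bonds from C4.

Reaction energies are ranked with their signs, the more negative being the lower, and not ranked at 1.0 kcal/mol or less apart; neither the level nor the medium changes: each number is a reaction energy at B3LYP-D3(BJ)/def2-SVP in the gas phase; structures are not part of the comparison: reactants and products are those of B3LYP-D3(BJ)/def2-SVP, and so are the harmonic frequencies; for both members the reaction energy is taken between the separate, relaxed molecules of the two sides, right-hand side less left-hand side; the conditions behind a free energy are an ideal gas at 1 atm for each molecule, and 298.15 K; both reactions split one molecule into two; the entropy gained with the new free motion enters only the free energy, with a minus sign.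

Taken in electronic energy, the reaction energy is 14.4 kcal/mol in the hydrogen member's case and 17.5 kcal/mol in the trimethylsilyl member's, so that the hydrogen member lies 3.1 kcal/mol lower.

In free energy the hydrogen member shows a reaction energy of -1.6 kcal/mol, the trimethylsilyl member one of 2.0 kcal/mol: a difference of 3.6 kcal/mol, and the hydrogen member lies lower.

Run the trimethylsilyl member's reaction forwards and the hydrogen member's backwards, on paper: the energy of that exchange is the trimethylsilyl member's reaction energy less the hydrogen member's.

As the kind of energy changes, the hydrogen member's reaction energy shifts by -16.0 kcal/mol, the trimethylsilyl member's by -15.5 kcal/mol: the difference goes from +3.1 kcal/mol to +3.6 kcal/mol, a change of 0.5 kcal/mol.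

Within the class (306 counted pairs from 266 reactions), 0.4 kcal/mol is the median size of a difference's change, 16.2 kcal/mol that of a reaction energy's shift; in eight pairs out of ten the change is 0.7 kcal/mol or less; for the 159 pairs that can be ranked in electronic energy, the ranking in free energy is the same in 138, reversed in none and too close to call in 21; the pairs counted for the class include this pair.

For a pair of the class that was not counted, carry the difference in electronic energy over unchanged; eight times out of ten the difference in free energy lies within 0.7 kcal/mol of that; the ranking is kept in 138 of 159 ranked pairs; for a single reaction energy the median shift is 16.2 kcal/mol: at least twice a difference's 0.4 kcal/mol; the counts compare one setting with the other and give no verdict on the harmonic treatment.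

Held against that rule, this pair's difference changes by 0.5 kcal/mol, within the rule's 0.7 kcal/mol; the hydrogen member stays the lower member, in electronic energy and in free energy.

How often such an estimate holds was counted on some computed cases of the class; for further cases it may hold less often.

A basis as small as def2-SVP describes oxidised sulfur poorly. B3LYP-D3(BJ)/def2-SVP puts the electronic reaction energies too high: on the same geometries ωB97M-V/def2-TZVP gives +8.8 kcal/mol for the hydrogen member and +11.5 kcal/mol for the trimethylsilyl member. In free energy that makes -4.0 kcal/mol for the trimethylsilyl member, which is downhill, not uphill.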